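Each carbon next to the ring oxygen of `[cH:8]1[cH:6][cH:9]o[cH:1]1` carries one hydrogen. These two carbons are C9 and C1, and C6 and C8 lie between them. In `N#C/[CH:3]=[CH:5]/C(F)(F)F`, C3 bears the cyano group and C5 bears the trifluoromethyl group, and the two groups stand trans across the C3-C5 double bond.

Which bonds change? For the endo path the labelled reaction is `o1[cH:9][cH:6][cH:8][cH:1]1.N#C/[CH:3]=[CH:5]/C(F)(F)F>>N#C[C@H:3]1[C@@H:9]2O[C@@H:1]([CH:8]=[CH:6]2)[C@@H:5]1C(F)(F)F`, and for the exo path it is `o1[cH:9][cH:6][cH:8][cH:1]1.N#C/[CH:3]=[CH:5]/C(F)(F)F>>N#C[C@@H:3]1[C@@H:9]2O[C@@H:1]([CH:8]=[CH:6]2)[C@H:5]1C(F)(F)F`. Two new bonds form, C9-C3 and C1-C5. C6-C8 rises to a double bond. C9-C6, C8-C1 and C3-C5 each drop to a single bond. The ring oxygen stays bonded to both C9 and C1.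

By what name, then, do the paths part? The list of bonds is the same on both, and in each the reacting atoms form a ring of six atoms at the transition state. One path goes by the name endo and ends at `N#C[C@@H:3]1[C@@H:5](C(F)(F)F)[C@@H:1]2[CH:8]=[CH:6][C@H:9]1O2`. The other goes by the name exo and ends at `N#C[C@H:3]1[C@H:5](C(F)(F)F)[C@@H:1]2[CH:8]=[CH:6][C@H:9]1O2`. The two products as drawn differ in their stereocentres at C3 and C5.

Which of the two should have the lower barrier? The forecaster assumed that the endo path would put the cyano group in the endo position and the trifluoromethyl group in the exo position. It reasoned that the slender cyano group would find room there and would add a weak stabilising orbital contact. It thought that the trifluoromethyl group would offer no such contact and, mistakenly, that this group would push against the oxygen bridge region if it stood endo, when in fact an endo group points away from that bridge. The forecaster expected that the endo path would have the lower barrier. Energies are given in electronic energy at ωB97M-V/def2-TZVP//B3LYP-D3(BJ)/def2-SVP in the gas phase, unless something else is named, and a barrier is counted from the separated molecules. The blind forecast that the endo path would have the lower barrier does not hold: the barrier in electronic energy above the separated molecules at ωB97M-V/def2-TZVP//B3LYP-D3(BJ)/def2-SVP in the gas phase on the exo path, 14.7 kcal/mol, and that on the endo path, 15.3 kcal/mol, are about the same.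

How far has each path come at its transition state? By bond order is meant the Wiberg bond order in the IAO basis, at B3LYP-D3(BJ)/def2-SVP. The transition state is central in both paths. The two paths are about the same in the mean share of their change in bond order that the two forming bonds have made and the synchronicity, all at the transition state.

What do the two forming bonds look like on the exo path? C1-C5 closes at the carbon bearing the trifluoromethyl group, and C9-C3 closes at the carbon bearing the cyano group. In the optimised geometry of this path, C1-C5 at the exo transition state, 1.97 Å, is shorter than C9-C3, 2.29 Å. By the calculation, C1-C5 is further along than C9-C3 at the exo transition state.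

And on the endo path? There, C9-C3 at the endo transition state, 2.24 Å, is longer than C1-C5, 2.02 Å.

How high are the two barriers, set beside each other? The barrier in electronic energy above the separated molecules at ωB97M-V/def2-TZVP//B3LYP-D3(BJ)/def2-SVP in the gas phase of the endo path and that of the exo path lie 0.6 kcal/mol apart, which counts as about the same. The exo path and the endo path lie too close to name a winner.

Where do the two transition states differ? Each new bond can be read across the two paths. At the bond from C9 to C3, C9-C3 at the exo transition state, 2.29 Å, is longer than that bond at the endo transition state, 2.24 Å. At the other new bond, C1-C5 at the endo transition state, 2.02 Å, is longer than that bond at the exo transition state, 1.97 Å.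

What of the two products? For these, the reaction energy in electronic energy between the separate, relaxed molecules of the two sides at ωB97M-V/def2-TZVP//B3LYP-D3(BJ)/def2-SVP in the gas phase on the exo path, -16.4 kcal/mol, is higher than that on the endo path, -17.7 kcal/mol.

Last comes the pair of barriers from the geometry calculations themselves. The barrier in electronic energy above the separated molecules at B3LYP-D3(BJ)/def2-SVP in the gas phase on the exo path, 11.4 kcal/mol, and that on the endo path, 12.0 kcal/mol, are about the same.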